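`C[N:1](C)[CH3:6].N=[C:7]=[C:9]=N`

This reaction needs C6-C9 to form, N1-C7 to form and C6-N1 to break: `C[N:1](C)[CH3:6].N=[C:7]=[C:9]=N>>[H]/N=[C:7](/[C:9](=N\[H])[CH3:6])[N:1](C)C`. This step is classed by the bonds that change in it: a carbon-carbon bond forms, a carbon-nitrogen bond forms, a carbon-nitrogen bond breaks and a carbon-carbon double bond becomes a single bond; the other members are steps that start from two molecules, taken from a public data set and computed anew, that share this pattern. For the class it counts which bonds change and which of them share an atom, nothing else in the molecules; no member has more than 10 non-hydrogen atoms. One molecule is trimethylamine: N1 carries three methyl groups, and C6 is the carbon of one of them. The other is a chain of four atoms, nitrogen, C7, C9, nitrogen, joined by three double bonds, with one hydrogen on each end nitrogen. C7 and C9 carry no hydrogen and no other group; each has only its neighbours in the chain. Neither molecule is drawn with a formal charge. Of the three methyl groups on N1, only the one with C6 takes part. In the same step C9-C7 drops to a single bond. At the saddle point the reacting atoms C6, N1, C7 and C9 form a ring of four atoms. The product has a dimethylamino group on C7 and a methyl group on C9, with each of these two carbons in an imine group. Geometries from B3LYP-D3(BJ)/def2-SVP; on them electronic energies in the gas phase, barriers from the separated molecules. The barrier of this step: 47.1 kcal/mol at B3LYP-D3(BJ)/def2-SVP; 49.6 kcal/mol at ωB97M-V/def2-TZVP; the move, +2.5 kcal/mol. Among the 217 steps of its class computed alike the median move is +3.7 kcal/mol; between +2.1 kcal/mol and +5.5 kcal/mol lie eight of ten: this step lies inside that span. For a next step of this class computed alike: add the class's median to the barrier at B3LYP-D3(BJ)/def2-SVP and allow for 1.8 kcal/mol: in eight of ten or more of these steps the sum lay that near the barrier at ωB97M-V/def2-TZVP. Left as it stands, this step's 47.1 kcal/mol at B3LYP-D3(BJ)/def2-SVP lies 2.5 kcal/mol from its barrier at ωB97M-V/def2-TZVP; with the median added the sum reads 50.8 kcal/mol and misses by 1.2 kcal/mol: within the allowance. This step belongs to the 217 steps counted.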